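`[Cl:8][C:2][Cl:9].CC(C)[C:6]#[C:4]C(F)(F)F`

We start with the bonds that have to be made and broken, and you read them off the labels C2, C4 and C6 in the drawn reaction: `[Cl:8][C:2][Cl:9].CC(C)[C:6]#[C:4]C(F)(F)F>>CC(C)[C:6]1=[C:4](C(F)(F)F)[C@:2]1([Cl:8])[Cl:9]`.

The step drawn here, read from left to right, is an addition of a singlet carbene to an alkyne (a cyclopropene forms).

What do you have on the left? One molecule is dichlorocarbene, `[Cl:8][C:2][Cl:9]`: its carbon, C2, carries two chlorine atoms, Cl8 and Cl9, and nothing else. The other is `CC(C)[C:6]#[C:4]C(F)(F)F`, an alkyne whose triple bond joins C6 and C4. What sits on those two carbons? C6 bears an isopropyl group, and C4 bears a trifluoromethyl group. What do you have on the right? The product is `CC(C)[C:6]1=[C:4](C(F)(F)F)[C:2]1([Cl:8])[Cl:9]`, and it holds a three-membered ring. Which bonds are new? Two bonds form, C2-C6 and C2-C4, and both start from the carbene carbon. Which are gone? The drawing shows no bond broken, and no atom leaves its partner. The link between C6 and C4 is drawn triple on the left and double on the right, where it is the double bond of the ring. And what does C2 carry in the product? You count four neighbours: Cl8, Cl9, C4 and C6.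

Only the level of the energy changes: the geometries are those of B3LYP-D3(BJ)/def2-SVP; electronic energies in the gas phase are used throughout; reaction energies are differences between the separate, relaxed molecules of the two sides.

This step's reaction energy is -73.4 kcal/mol at B3LYP-D3(BJ)/def2-SVP and -68.3 kcal/mol at ωB97M-V/def2-TZVP: a shift of +5.1 kcal/mol.

Over 239 counted steps of this class, the median shift is +6.1 kcal/mol, with eight of ten between +5.0 kcal/mol and +7.3 kcal/mol; among those counted, this step lies inside that span.

For a further step in this class, the class's rule gives its reaction energy at ωB97M-V/def2-TZVP as the one at B3LYP-D3(BJ)/def2-SVP plus 6.1 kcal/mol, allowing 1.2 kcal/mol, that span's farthest reach from its median; the margin tells how well the one level can stand in for the other in this class, not how accurate either is.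

Worked on this step, -73.4 kcal/mol plus 6.1 kcal/mol makes -67.3 kcal/mol, against -68.3 kcal/mol at ωB97M-V/def2-TZVP, a gap of 1.0 kcal/mol, inside the margin.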